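Read as drawn, `O=[C:6](O)[CH2:5][C:4](CO)=[O:1]>>O=[C:6](O)[O:1][C:4](CO)=[CH2:5]` places the methylene carbon C5 between two carbonyl carbons: C6 of a carboxylic acid group and C4 of a ketone. The steps of its class are taken from two public data sets and computed anew: those in which the same pattern of bonds between the same elements forms, breaks and changes in order. The reactant `O=[C:6](O)[CH2:5][C:4](=[O:1])CO` is an open chain of four carbons, a keto acid with a hydroxymethyl group at the end of the chain beyond the ketone. C6 bears a doubly bonded oxygen and a hydroxyl group in addition to C5. C4 bears its carbonyl oxygen O1, the methylene C5 and the hydroxymethyl group, whose carbon and oxygen carry no label and take no part in the bonds that change. C5 bears two hydrogens and has no other substituent. In the reactant, O1 and C6 stand apart, joined through C4 and C5. The reaction as drawn is an isomerisation: no atom leaves, and every hydrogen stays on the atom that carries it in the reactant. C5-C6 breaks and C6-O1 forms, so C6 exchanges its bond to C5 for a bond to O1. C4-O1 drops to a single bond and C5-C4 rises to a double bond. At the transition state, the reacting atoms C4, C5, C6 and O1 form a ring of four atoms. New in the product `[CH2:5]=[C:4](CO)[O:1][C:6](=O)O` are an oxygen bridge from C4 to C6 and a carbon-carbon double bond: C6 now bears three oxygens as a carbonate group, and C5 is a terminal methylene on C4, which keeps its hydroxymethyl group. The geometries come from B3LYP-D3(BJ)/def2-SVP; the barriers, electronic energies in the gas phase, count from the minimum at the reactant end of the path. This step's barrier reads 64.6 kcal/mol at B3LYP/def2-SVP and 64.7 kcal/mol at B3LYP-D3(BJ)/def2-SVP, a move by +0.1 kcal/mol. Over 241 steps of the class, computed alike, that change has a median of +0.3 kcal/mol; its middle eight tenths run from -0.4 kcal/mol to +0.7 kcal/mol: this step lies inside that span. Between B3LYP/def2-SVP and B3LYP-D3(BJ)/def2-SVP the class's median move is small, +0.3 kcal/mol: on a next step of this class computed alike it is the allowance that counts: 0.7 kcal/mol around the barrier at B3LYP/def2-SVP with the median added, as in eight of ten or more of these steps. On this step itself 64.6 kcal/mol with the median added gives 64.9 kcal/mol, 0.2 kcal/mol from the 64.7 kcal/mol at B3LYP-D3(BJ)/def2-SVP: within that allowance; taken as it is, the barrier at B3LYP/def2-SVP misses that at B3LYP-D3(BJ)/def2-SVP by 0.1 kcal/mol; this step is itself among the 241 steps counted.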